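Look at the drawing and ask which groups sit on or next to the reacting atoms: `N#CC[C:4]1=[C:7](Cl)[CH2:5][N:9]=[N:8][CH2:1]1>>N#CC[C:4]([C:7](Cl)=[CH2:5])=[CH2:1].[N:9]#[N:8]`. As drawn, from left to right, this step is a retro-Diels-Alder loss of dinitrogen from a 3,6-dihydropyridazine to a diene. You have one reactant, a six-membered ring of four carbons and two nitrogens. What is on those carbons? C7 carries a chlorine, and C4 carries a cyanomethyl group, a methylene with the cyano group at its end. C4 and C7 are joined by the ring's carbon-carbon double bond. C1 and C5 are ring methylenes: C1 stands between C4 and N8, C5 between C7 and N9, and N8 and N9 are joined by a double bond. Which bonds break? C5-N9 and C1-N8, the two bonds that tie the nitrogens to carbon. N8-N9 becomes the triple bond of dinitrogen. And the carbon skeleton? C7-C4 drops to a single bond, while C5-C7 and C4-C1 each rise to a double bond, and these two double bonds end in the methylene carbons C5 and C1. The structures are the gas-phase ones throughout, and a solvent model is laid on them in single-point calculations; barriers are told in electronic energy, at B3LYP-D3(BJ)/def2-SVP; each barrier stands above the reactant at its lowest located minimum. This step's barrier is 12.1 kcal/mol in a conductor-like polarizable continuum model of acetonitrile and 13.0 kcal/mol in the SMD (solvation model based on density) continuum model of acetonitrile; the shift with the change of model is +0.9 kcal/mol. With 345 steps of this class counted, this change of model moves the barrier by +0.7 kcal/mol in the median; +0.5 kcal/mol to +0.9 kcal/mol covers eight of ten steps; this step belongs to those counted and lies at the upper edge of that span. Should a further step of the class come up, the estimate of the barrier in the SMD model of acetonitrile is the value in the conductor-like model of acetonitrile plus 0.7 kcal/mol, plus or minus 0.2 kcal/mol, the farthest that the span runs from its median; the margin is as wide as the shift scatters in the class and says nothing of a model's accuracy. Taking this step as the case, 12.1 kcal/mol plus 0.7 kcal/mol is 12.8 kcal/mol, beside 13.0 kcal/mol computed in the SMD model of acetonitrile, a distance of 0.2 kcal/mol, inside the margin; the barrier in the conductor-like model of acetonitrile, left as it is, lies 0.9 kcal/mol from the value computed in the SMD model of acetonitrile.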